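Start with what is drawn: `O=c1o[cH:3][cH:2][cH:1][c:5]1F.CS[C:6]#[CH:8]>>CS[C:6]1=[CH:8][C@:5]2(F)C(=O)O[C@H:3]1[CH:2]=[CH:1]2`. The ring partner, `O=c1o[cH:3][cH:2][cH:1][c:5]1F`, carries a fluorine on C5, and C5 sits next to the carbonyl carbon. C3 carries a hydrogen and sits next to the ring oxygen. What meets this ring? The alkyne `CS[C:6]#[CH:8]`, with a methylthio group on C6 and a hydrogen on C8. Compare the two sides of the arrow and you see that two bonds form, C5-C8 and C3-C6. In the hydrogen member the alkyne is `[CH:8]#[CH:6]`, with a hydrogen on C6 in place of the methylthio group. The one change sits directly on an atom that gains a bond.

What should you expect from these structures alone? The forecaster judged the ring to be an electron-poor partner. The forecaster thought the alkyne of the hydrogen member would be unpolarised and rather inert. The forecaster reasoned that sulfur would donate into the triple bond and shrink the orbital gap that should control the barrier. It also reasoned that C8 would become the nucleophilic end of the alkyne, and it mistook C5 for the electrophilic end of the ring, which in this pyranone is C3. The forecaster expected the methylthio member to have the lower barrier, by a moderate but clear margin.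

One convention comes first: unless something else is named, an energy here is an electronic energy at ωB97M-V/def2-TZVP on geometries from B3LYP-D3(BJ)/def2-SVP in the gas phase, and a barrier is counted from the separated molecules. The blind forecast that the methylthio member would have the lower barrier holds: the barrier in electronic energy above the separated molecules at ωB97M-V/def2-TZVP//B3LYP-D3(BJ)/def2-SVP in the gas phase for the hydrogen member, 21.3 kcal/mol, is higher than that for the methylthio member, 18.7 kcal/mol. How far apart do the two barriers stand? In the calculation, the barrier in electronic energy above the separated molecules at ωB97M-V/def2-TZVP//B3LYP-D3(BJ)/def2-SVP in the gas phase of the methylthio member lies 2.6 kcal/mol below that of the hydrogen member. On the size of that gap, the blind forecast of 3.0 kcal/mol for the gap by which the methylthio member would lie below the other, both barriers taken in electronic energy above the separated molecules at ωB97M-V/def2-TZVP//B3LYP-D3(BJ)/def2-SVP in the gas phase, came out 0.4 kcal/mol too large, which counts as a hit.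

Now look at each transition state, with one more convention in hand: by bond order is meant the Wiberg bond order in the IAO basis, by charge the IAO charge, at B3LYP-D3(BJ)/def2-SVP. The methylthio group stands on C6. The next bond to ask about is C3-C6, the new bond at that atom. How long is it at the saddle point? C3-C6 at the transition state of the hydrogen member, 2.19 Å, is shorter than that bond at the transition state of the methylthio member, 2.27 Å. Then take the new bond at C8: C5-C8 at the transition state of the hydrogen member, 2.24 Å, is longer than that bond at the transition state of the methylthio member, 2.18 Å.

Now read each member on its own. For the hydrogen member, C3-C6 at the transition state of the hydrogen member, 2.19 Å, is shorter than C5-C8, 2.24 Å, and C3-C6 and C5-C8 are about equally far along at the transition state of the hydrogen member. For the methylthio member, C3-C6 at the transition state of the methylthio member, 2.27 Å, is longer than C5-C8, 2.18 Å. Where on the path do these saddle points stand? The transition state is early in both members. And where does the step end? On the product side, the reaction energy in electronic energy between the separate, relaxed molecules of the two sides at ωB97M-V/def2-TZVP//B3LYP-D3(BJ)/def2-SVP in the gas phase for the hydrogen member, -40.9 kcal/mol, is higher than that for the methylthio member, -42.8 kcal/mol.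

Now you turn to the charges on the reacting carbons. The two members are about the same in the charge on C5, the charge on C3 and the charge on C6, all at the transition state. The remaining reacting atom is C8, and there the charge on C8 at the transition state of the hydrogen member, -0.19 e, is more positive than that at the transition state of the methylthio member, -0.25 e. Does the charge on C8 at the transition state go along with the barrier in this pair?

In this pair the lower barrier in electronic energy above the separated molecules at ωB97M-V/def2-TZVP//B3LYP-D3(BJ)/def2-SVP in the gas phase goes with the more negative charge on C8 at the transition state.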